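The forecaster could see the structures, the bonds that change, the level and the medium, but it could see no number of the calculation. The drawing before it was `c1[c:4]([cH:9][c:7](cc1)OC)C[C@H](C1C(CCCC=1C)(C)C)O.[CH3:6]>>C1CCC(C(=C1C)[C@@H](C[C:4]1[C@H:9]([C:7](=CC=C1)OC)[CH3:6])O)(C)C`.

What changes in the drawing? On the left stand the substrate and the methyl radical. C9 carries a hydrogen in the six-membered ring and lies between C7, which bears the methoxy group, and C4, which bears the side chain. C9-C6 forms, and C4-C9 and C7-C9 each drop to a single bond. The change drawn is an addition of a small carbon radical to a carbon of a six-membered aromatic ring.

How high should the barrier be? The forecaster expected a clearly exothermic step with no bond to break. It reasoned that the ring must pay for part of its lost stabilisation before the new bond is strong, so a barrier should remain. The forecaster thought that the methoxy oxygen and the alkyl chain should lower that barrier slightly. The two neighbouring substituents of C9 should add a small cost. Attraction between the radical and the large substrate might also lower the saddle point. The forecaster expected these effects to largely cancel.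

How long should the forming bond be at the saddle point? The forecaster expected an early transition state for an exothermic step of this kind. It expected the forming C9-C6 bond to be long there.

What does the calculation say?

A neural network potential named OrbMol v2 produced the energies and geometries. The measure is gas-phase electronic energy, from the separate molecules.

The addition has a 7.9 kcal/mol barrier. The blind forecast of 8.5 kcal/mol for the barrier proved 0.6 kcal/mol too high. The path began from a single initial conformer.

And the energy balance of the step? The computation gives a reaction energy of -15.9 kcal/mol, between the isolated, relaxed molecules of the two sides.

What happens to the ring around C9? The two ring bonds show C4-C9 measuring 1.39 Å in the path's first minimum and a C7-C9 distance of 1.39 Å at the path's reactant end. Beside these stand a C4-C9 distance of 1.42 Å in the transition structure and a C7-C9 distance of 1.41 Å at the saddle point. The third picture holds a C4-C9 distance of 1.51 Å at the path's end and a C7-C9 distance of 1.50 Å at the product end of the path.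

That leaves the new bond. It shows C9-C6 of length 1.55 Å at the path's product end. The computed saddle point shows C9-C6 of length 2.16 Å in the transition structure. The forecast of 2.28 Å for C9-C6 came out 0.12 Å too long. The potential aims to copy ωB97M-V with def2-TZVPD. One shift fitted to DFT on like steps raised the energy of the separated reactants by four tenths of a kcal/mol.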